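Which groups sit on the reacting atoms of `[CH:7]#[N+:2][CH2-:5].CCOC[C:8]#[CH:6]>>CCOC[C:8]1=[CH:6][CH2:5][N:2]=[CH:7]1`? In `[CH:6]#[C:8]COCC`, C8 bears an ethoxymethyl group and C6 one hydrogen. In `[CH:7]#[N+:2][CH2-:5]`, C7 bears one hydrogen and C5 two.

The step drawn here, read from left to right, is a 1,3-dipolar cycloaddition of a nitrile ylide to an alkyne.

What is each molecule? The species `[CH:7]#[N+:2][CH2-:5]` is an open chain of C7, N2 and C5, with a triple bond between C7 and N2, a formal positive charge on N2 and a formal negative charge on C5. The species `[CH:6]#[C:8]COCC` is an ether whose triple bond C8-C6 stands at the end of its chain. The product `CCOCC1=CCN=C1` carries no formal charge.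

Which bonds are new, and which are gone? Two bonds form, C7-C8 and C5-C6, and they close a five-membered ring of C7, C8, C6, C5 and N2. No bond breaks. In the ring, C7-N2 and C8-C6 are drawn as double bonds, each a triple bond on the other side.

The comparison is of electronic energies in the gas phase; reaction energies are differences between the separate, relaxed molecules of the two sides; the two levels differ in how the energy is computed, not in the structures: the geometries are those of B3LYP-D3(BJ)/def2-SVP.

The reaction energy of this step is -93.8 kcal/mol at B3LYP-D3(BJ)/def2-SVP, -88.3 kcal/mol at B3LYP-D3(BJ)/def2-TZVP; that is a shift of +5.5 kcal/mol.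

Over 296 counted steps of this class, the shift has its median at +5.6 kcal/mol; +5.1 kcal/mol to +6.4 kcal/mol holds eight of ten; this step is among those counted and lies inside that span.

Given a further step of the class, the class's rule gives that step's reaction energy at B3LYP-D3(BJ)/def2-TZVP as the one at B3LYP-D3(BJ)/def2-SVP plus 5.6 kcal/mol, with a margin of 0.8 kcal/mol, as far as that span reaches from the median; what the margin covers is the shift's spread among the counted steps, not the error of either level.

Worked on this step, -93.8 kcal/mol plus 5.6 kcal/mol makes -88.2 kcal/mol; at B3LYP-D3(BJ)/def2-TZVP the calculation gives -88.3 kcal/mol; the two values lie 0.1 kcal/mol apart, inside the margin.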